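Let us put the whole step on the board: `[CH:7]#[N+:3][CH2-:9].C[Si](C)(C)CC[C:4]#[CH:2]>>C[Si](C)(C)CC[C:4]1=[CH:2][CH2:9][N:3]=[CH:7]1`. Take the molecule with the formal charges. C7 carries one hydrogen and is triply bonded to N3, which bears the formal positive charge. N3 is also joined to C9, a methylene end that bears the formal negative charge. So N3 stands in the middle, with C7 and C9 on either side. The other molecule has C4 and C2 joined by a triple bond. C2 is the terminal carbon and carries one hydrogen. C4 is the inner carbon and carries the chain: two methylene groups lead from it to a silicon atom, and the silicon holds three methyl groups.

As drawn, from left to right, this step is a 1,3-dipolar cycloaddition of a nitrile ylide to an alkyne.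

Two bonds form, C7-C4 and C9-C2. So C7 meets the carbon with the chain, and C9 meets the carbon with the hydrogen. The molecule on the right has a five-membered ring. Going round that ring, we meet C4, C2, C9, N3 and C7. C4-C2 is drawn triple on the left and double on the right. N3 and C7 are drawn with a double bond between them, and the formal charges on N3 and C9 are gone from the drawing.

To follow the step along its path, we fix our terms. Unless something else is named, an energy here is an electronic energy at B3LYP-D3(BJ)/def2-SVP in the gas phase, and a barrier is counted from the complex of the two partners. The bond orders are of Wiberg's kind, in the IAO basis. Along the path the bonds change in one stage.

Where on the path does the transition state lie? The transition state comes at 27% of the stretch of the path in which the bonds change. At that point we look at C7 and C4, and at C9 and C2: at 27% of the stretch of the path in which the bonds change the electronic energy at B3LYP-D3(BJ)/def2-SVP in the gas phase is 12.7 kcal/mol above the complex of the two partners, with C7-C4 at 2.46 Å (bond order 0.21), C9-C2 at 2.43 Å (0.23).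

How high is the climb to this saddle point? The calculation gives a barrier in electronic energy above the complex of the two partners at B3LYP-D3(BJ)/def2-SVP in the gas phase that comes to 12.7 kcal/mol. Right beside it stands a barrier in electronic energy above the complex of the two partners at ωB97M-V/def2-TZVP//B3LYP-D3(BJ)/def2-SVP in the gas phase that comes to 13.9 kcal/mol.

How far have the bond changes come at the transition state? Judged by how far the bond changes have come at the transition state, 20% on average (under 40% early, over 60% late), the transition state is early; the per cent of the stretch says where it lies on the way, which is another measure.

Then we look again at C7 and C4, and at C9 and C2: at 77% of the stretch of the path in which the bonds change the electronic energy at B3LYP-D3(BJ)/def2-SVP in the gas phase is 37.6 kcal/mol below the complex of the two partners, with C7-C4 at 1.88 Å (bond order 0.84), C9-C2 at 1.84 Å (0.88).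

The point at 77% of that stretch is not the path's end: its energy stands 49.1 kcal/mol above the minimum at the product end of the path. For the whole step the calculation finds a -86.7 kcal/mol reaction energy in electronic energy between the minima at the two ends of the path at B3LYP-D3(BJ)/def2-SVP in the gas phase.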